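`CS[C:1](=[S:6])[O:2][C@@H:7](CC(C)C)[CH3:3]`

H3-S6, H3-C3 and C7-O2, along with C3-C7, O2-C1 and C1-S6, are the bonds at issue in `CS[C:1](=[S:6])[O:2][C@@H:7](CC(C)C)[CH3:3]>>CS[C:1]([SH:6])=[O:2].CC(C)C[CH:7]=[CH2:3]`. The step drawn here, read from left to right, is a Chugaev elimination.

The reactant `CS[C:1](=[S:6])[O:2][C@H:7]([CH3:3])CC(C)C` is a single molecule, a xanthate ester. C1 is a carbon with three neighbours: S6 by a double bond, O2 by a single bond, and the sulfur of a methylthio group, which takes part in none of the bond changes. O2 joins C1 to C7, a stereocentre as drawn. C7 bears one hydrogen, an isobutyl group and C3. C3 is the carbon of a methyl group, and H3 is one of its three hydrogens. The atoms S6, C1, O2, C7, C3 and H3 form a chain of five bonds, which links the thiocarbonyl sulfur to a hydrogen on the carbon next to C7.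

One bond forms: H3-S6. Two bonds break: H3-C3 and C7-O2. Three bonds change order. C3-C7 rises to a double bond. O2-C1 rises to a double bond. C1-S6 drops to a single bond. At the saddle point the reacting atoms form a ring of six atoms: H3, S6, C1, O2, C7 and C3.

Two molecules stand on the right of the arrow. The alkene `[CH2:3]=[CH:7]CC(C)C` has a terminal double bond, with C3 as a methylene end and C7 bearing one hydrogen and the isobutyl group; C7 is no stereocentre here. In `CS[C:1](=[O:2])[SH:6]` the carbon C1 carries a carbonyl oxygen, and S6 is a thiol sulfur bearing the former H3.

In this class one molecule passes through the saddle point; level, geometries and harmonic frequencies: B3LYP-D3(BJ)/def2-SVP; an ideal gas, 298.15 K, 1 atm; barriers count from the reactant at its lowest located minimum. A Gibbs free energy of activation adds to the electronic barrier the changes in zero-point energy, thermal enthalpy and, times minus the temperature, entropy. In electronic energy 37.3 kcal/mol, in free energy 32.5 kcal/mol: this reaction's correction comes to -4.8 kcal/mol. By itself the entropy term is -0.5 kcal/mol: on one molecule's way to the saddle point, translation and nearly all rotation stay as they were. Four in five of 109 counted reactions of the class show a correction from -5.9 kcal/mol to -3.2 kcal/mol, median -4.8 kcal/mol; here it lies inside that range. For a further reaction of the class: its electronic barrier less 4.8 kcal/mol, margin 1.6 kcal/mol: enough in at least four of five counted reactions. 37.3 kcal/mol less 4.8 kcal/mol leaves 32.5 kcal/mol; computed: 32.5 kcal/mol; the gap, 0.0 kcal/mol, lies inside the margin.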